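`c1coc([C:1]2=[CH:6][CH2:3]O[CH2:9]2)c1`

A furan ring sits on C1 in the reactant `C1=C(c2ccco2)COC1`, joined through the furan carbon next to the furan oxygen, and the reaction as drawn is `c1coc([C:1]2=[CH:6][CH2:3]O[CH2:9]2)c1>>c1coc(-[c:1]2[cH:6][cH:3]o[cH:9]2)c1.[H][H]`. The ring that carries this group holds five atoms: C1, C6, C3, one oxygen and C9. C1 and C6 share the double bond of that ring, and C6 bears one hydrogen. C3 and C9 are methylene carbons, and the ring oxygen bridges them. As drawn, from left to right, this step is a loss of dihydrogen from a five-membered ring (a 1,4-elimination across the ring).

The two atoms that leave are H3 on C3 and H9 on C9. Each of these carbons carries a second hydrogen, which stays in place and appears in the product. Both carbons are bonded to the ring oxygen, and their other neighbours differ as drawn: C9 is attached to C1, the carbon with the furan ring, and C3 is attached to C6, the carbon with the hydrogen. The two departing hydrogens therefore stand on opposite sides of the ring oxygen, in different surroundings.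

One bond forms, H9-H3, and it is the bond of the dihydrogen molecule `[H][H]`. Two bonds break, H9-C9 and C3-H3. The remaining changes lie in the ring itself. C9-C1 rises to a double bond, C6-C3 rises to a double bond, and C1-C6 drops to a single bond. The ring of the reactant, with its one double bond, thereby becomes a second furan ring with two double bonds, and the ring oxygen stays bonded to C3 and C9. The product `c1coc(-[c:1]2[cH:6][cH:3]o[cH:9]2)c1` consists of two furan rings joined by a single bond. In the new ring, C9, C3 and C6 each bear one hydrogen and C1 bears the original furan ring. C1 is separated from the new ring's oxygen by C9, whereas the link on the original furan ring stands on the carbon next to its oxygen. All six bond changes belong to this one step, and the three bonds that form or break all involve H9 or H3.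

A bond's progress is the share made of its change in Wiberg bond order from end to end of the path; the energies, electronic, in the gas phase, at B3LYP-D3(BJ)/def2-SVP, count from the minimum at the reactant end of the path. 51.3 kcal/mol is the barrier, +12.5 kcal/mol the reaction energy. The saddle point has H9-H3 at 1.05 Å (bond order 0.42), H9-C9 at 1.49 Å (bond order 0.47) and C3-H3 at 1.53 Å (bond order 0.45). The 128 steps of its class, computed alike, have a median of 47% for how far the three forming and breaking bonds have come at the saddle point, and eight of ten lie between 45% and 55%; here it is 48% on the mean: this step lies inside that span. Halved at the median of their reaction energies, +10.1 kcal/mol, these steps show a median of 45% at the saddle points of the less uphill half and of 48% in the other half: in this class the bonds have come less far at the saddle points of the less uphill steps; this step is of the more uphill half. Three classes, computed alike and ordered by their median reaction energies, each with that median and, behind it, the median of how far the bonds have come at its saddle points: 3,848 steps of the kind a Diels-Alder reaction: -34.9 kcal/mol, 35%; 43 steps of the kind a 4 pi electrocyclic ring closure of a pentadienyl cation: -19.5 kcal/mol, 29%; this step's own class, 128 steps: +10.1 kcal/mol, 47%.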